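`c1coc(/[CH:9]=[CH:1]/[CH:6]=[CH2:5])c1.O=C[C:8](Br)=[CH2:2]`

C9 carries a furan ring, and C5 at the other end of the four-carbon chain is a bare methylene end. C8 carries a bromine and a formyl group, and its partner C2 is a bare methylene end. I write the step out: `c1coc(/[CH:9]=[CH:1]/[CH:6]=[CH2:5])c1.O=C[C:8](Br)=[CH2:2]>>O=C[C@@:8]1(Br)[CH2:5][CH:6]=[CH:1][C@@H:9](c2ccco2)[CH2:2]1`. As drawn, from left to right, this step is a Diels-Alder reaction. Two bonds form, C5-C8 and C9-C2. The product holds a ring of six atoms. C6-C1 rises to a double bond, and C5-C6, C1-C9 and C8-C2 each drop to a single bond. That much is fixed by the drawing.

How high is the climb? The forecaster reasoned that the furan ring would push electron density into C9. It thought the aldehyde group would pull density from the dienophile. The forecaster expected the bromine on C8 to slow the dienophile a little. The forecaster reasoned that two pi bonds would be traded for two sigma bonds. It mistakenly expected the lost conjugation to be partly offset by the aldehyde and the furan, which in fact end up on saturated carbons and so add to that loss.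

Now I need an energy. Here the level is ωB97M-V/def2-TZVP//B3LYP-D3(BJ)/def2-SVP in the gas phase, energies are told in electronic energy and a barrier is measured from the separated molecules, save where something else is named. The saddle point stands at a 16.7 kcal/mol barrier in electronic energy above the separated molecules at ωB97M-V/def2-TZVP//B3LYP-D3(BJ)/def2-SVP in the gas phase. On this climb, the blind forecast of 15.0 kcal/mol for the barrier in electronic energy above the separated molecules at ωB97M-V/def2-TZVP//B3LYP-D3(BJ)/def2-SVP in the gas phase came out 1.7 kcal/mol too low, which counts as a hit.

I move on to the other kinds of energy. Zero-point energy comes first, and the step has an 18.4 kcal/mol barrier in electronic energy with zero-point energy above the separated molecules at ωB97M-V/def2-TZVP//B3LYP-D3(BJ)/def2-SVP in the gas phase. Enthalpy is my next stop, with a 17.7 kcal/mol barrier in enthalpy above the separated molecules at ωB97M-V/def2-TZVP//B3LYP-D3(BJ)/def2-SVP in the gas phase. The free energy of activation is the free-energy gap between the saddle point and the starting state, and it is the quantity that enters the rate constant. The harmonic treatment gives a 31.8 kcal/mol barrier in free energy (harmonic, 1 atm) above the separated molecules at ωB97M-V/def2-TZVP//B3LYP-D3(BJ)/def2-SVP in the gas phase. Treating the low modes separately, I arrive at a 32.7 kcal/mol barrier in free energy (low modes after Grimme, 1 atm) above the separated molecules at ωB97M-V/def2-TZVP//B3LYP-D3(BJ)/def2-SVP in the gas phase. Changing the standard state brings a 30.8 kcal/mol barrier in free energy (low modes after Grimme, 1 M) above the separated molecules at ωB97M-V/def2-TZVP//B3LYP-D3(BJ)/def2-SVP in the gas phase.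

So far I have counted from the separated molecules. The two partners can also meet first and form a complex. Counted from there, the step has an 18.9 kcal/mol barrier in electronic energy above the complex of the two partners at ωB97M-V/def2-TZVP//B3LYP-D3(BJ)/def2-SVP in the gas phase. The same complex gives a 22.1 kcal/mol barrier in free energy (low modes after Grimme, 1 atm) above the complex of the two partners at ωB97M-V/def2-TZVP//B3LYP-D3(BJ)/def2-SVP in the gas phase. Counted from the complex of the two partners the barrier in electronic energy at B3LYP-D3(BJ)/def2-SVP in the gas phase is 4.1 kcal/mol higher than counted from the separated molecules. One caution: in a basis of this size each partner borrows the other's basis functions once the two are close, which lowers the complex and the transition state by a few kcal/mol against the separated molecules (basis-set superposition).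

Now for where the step leads. The path has a reaction energy of -36.6 kcal/mol in electronic energy between the minima at the two ends of the path at ωB97M-V/def2-TZVP//B3LYP-D3(BJ)/def2-SVP in the gas phase. It also has a reaction energy of -30.5 kcal/mol in electronic energy between the minima at the two ends of the path at B3LYP-D3(BJ)/def2-SVP in the gas phase. The two sides show a reaction energy of -45.3 kcal/mol in electronic energy between the separate, relaxed molecules of the two sides at ωB97M-V/def2-TZVP//B3LYP-D3(BJ)/def2-SVP in the gas phase. The blind forecast of -34.0 kcal/mol for the reaction energy in electronic energy between the separate, relaxed molecules of the two sides at ωB97M-V/def2-TZVP//B3LYP-D3(BJ)/def2-SVP in the gas phase came out 11.3 kcal/mol too high.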